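I start with the drawn structures. The diene is `CC(=O)O/[CH:8]=[CH:6]/[CH:3]=[CH2:7]`. Its terminus C8 carries the acetoxy oxygen, and its other terminus C7 is a plain methylene end. The dienophile is `N#C/[CH:5]=[CH:2]/Cl`. There C5 bears the cyano group and C2 bears the chlorine. Two bonds form, C7-C5 and C8-C2. C7-C3, C6-C8 and C5-C2 each drop to a single bond. C3-C6 rises to a double bond. The reacting atoms form a ring of six atoms at the transition state, and the path is the exo one. The product is `CC(=O)O[C@H]1C=CC[C@H](C#N)[C@H]1Cl`.

What would one expect from this alone? The forecaster reasoned that the cyano group makes the alkene a willing partner for an oxygenated diene. It thought that C7 should pair with the carbon next to the cyano-bearing one, so the drawn orientation should cost something extra. The forecaster judged that the exo shape would add a little to the climb. For the reaction energy the forecaster argued that trading two pi bonds for two sigma bonds should release a great deal of energy, and it thought that chlorine and ester on neighbouring ring carbons would take a little of that back.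

Now I need a convention: energies are given in electronic energy at ωB97M-V/def2-TZVP//B3LYP-D3(BJ)/def2-SVP in the gas phase, unless something else is named, and a barrier is counted from the separated molecules. For the saddle point the calculation finds a barrier in electronic energy above the separated molecules at ωB97M-V/def2-TZVP//B3LYP-D3(BJ)/def2-SVP in the gas phase that comes to 18.9 kcal/mol. On the barrier, the blind forecast of 23.5 kcal/mol for the barrier in electronic energy above the separated molecules at ωB97M-V/def2-TZVP//B3LYP-D3(BJ)/def2-SVP in the gas phase lies 4.6 kcal/mol over the calculated value. The step ends with a reaction energy of -47.6 kcal/mol in electronic energy between the separate, relaxed molecules of the two sides at ωB97M-V/def2-TZVP//B3LYP-D3(BJ)/def2-SVP in the gas phase. The blind forecast of -38.0 kcal/mol for the reaction energy in electronic energy between the separate, relaxed molecules of the two sides at ωB97M-V/def2-TZVP//B3LYP-D3(BJ)/def2-SVP in the gas phase lies 9.6 kcal/mol over the calculated value.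

Next I change the kind of energy. With zero-point energy I get a barrier in electronic energy with zero-point energy above the separated molecules at ωB97M-V/def2-TZVP//B3LYP-D3(BJ)/def2-SVP in the gas phase that comes to 20.7 kcal/mol. The enthalpy version is a barrier in enthalpy above the separated molecules at ωB97M-V/def2-TZVP//B3LYP-D3(BJ)/def2-SVP in the gas phase that comes to 19.8 kcal/mol. Then comes a barrier in free energy (harmonic, 1 atm) above the separated molecules at ωB97M-V/def2-TZVP//B3LYP-D3(BJ)/def2-SVP in the gas phase that comes to 34.3 kcal/mol. The treatment of low modes after Grimme lets each vibration's entropy lie between that of a harmonic oscillator and that of a free rotor, closer to the rotor the softer the vibration, while zero-point energy and enthalpy stay harmonic. With it the same saddle point has a barrier in free energy (low modes after Grimme, 1 atm) above the separated molecules at ωB97M-V/def2-TZVP//B3LYP-D3(BJ)/def2-SVP in the gas phase that comes to 34.9 kcal/mol. Moving the standard state leaves me with a barrier in free energy (low modes after Grimme, 1 M) above the separated molecules at ωB97M-V/def2-TZVP//B3LYP-D3(BJ)/def2-SVP in the gas phase that comes to 33.0 kcal/mol.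

Last, the starting point of the count. The two partners can form a complex, and from there I read a barrier in electronic energy above the complex of the two partners at ωB97M-V/def2-TZVP//B3LYP-D3(BJ)/def2-SVP in the gas phase that comes to 21.9 kcal/mol.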